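What sits on the reacting atoms? In `CC[n:5]1[n:4][c:7](-c2cccc(Cl)c2)[o:1][c:2]1=O` an ethyl group stands on N5, a meta-chlorophenyl group stands on C7, and C2 carries a carbonyl oxygen. The ring of this molecule has five members. O1 links C7 to C2, and N4 links N5 to C7.

The whole step is drawn as `CC[n:5]1[n:4][c:7](-c2cccc(Cl)c2)[o:1][c:2]1=O>>CC[N-:5][N+:4]#[C:7]c1cccc(Cl)c1.O=[C:2]=[O:1]`. Both C7-O1 and N5-C2 must break. The atoms C2 and O1 leave in `O=C=O`, and the chain of N5, N4 and C7 stays in `CC[N-][N+]#Cc1cccc(Cl)c1`.

The step drawn here, read from left to right, is a loss of carbon dioxide from a 1,3,4-oxadiazol-2(3H)-one to a nitrile imine.

What should this cost? The forecaster pictured the lone pair on N5 feeding the carbonyl at C2. The forecaster reasoned that giving up this delocalization would cost energy. Opening a closed ring into two fragments would add to that cost. The forecaster expected the product dipole to be reactive and high in energy. The aryl group on C7 should give it some stabilization. Carbon dioxide should offset part of the cost, and the forecaster judged the step uphill all the same. The forecaster expected a late transition state.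

Before any number can be weighed, its convention has to be known. The level is ωB97M-V/def2-TZVP//B3LYP-D3(BJ)/def2-SVP in the gas phase and the energies are given in electronic energy, unless something else is named; a barrier is counted from the reactant at its lowest located minimum.

How high is the saddle point, then? The calculation gives a barrier in electronic energy above the reactant at its lowest located minimum at ωB97M-V/def2-TZVP//B3LYP-D3(BJ)/def2-SVP in the gas phase that comes to 61.3 kcal/mol.

The blind forecast of 40.0 kcal/mol for the barrier in electronic energy above the reactant at its lowest located minimum at ωB97M-V/def2-TZVP//B3LYP-D3(BJ)/def2-SVP in the gas phase was 21.3 kcal/mol too low.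

Can a bare electronic figure be trusted alone, with the vibrations left out of the count? The next kind of energy brings them in, and the step shows a barrier in electronic energy with zero-point energy above the reactant at its lowest located minimum at ωB97M-V/def2-TZVP//B3LYP-D3(BJ)/def2-SVP in the gas phase that comes to 58.2 kcal/mol.

The enthalpy of activation is the heat that must go in to bring the reactant to the saddle point, with vibrations and thermal motion counted at both ends. Here the computed value is a barrier in enthalpy above the reactant at its lowest located minimum at ωB97M-V/def2-TZVP//B3LYP-D3(BJ)/def2-SVP in the gas phase that comes to 58.8 kcal/mol.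

What about free energy? The same saddle point has a barrier in free energy (harmonic, 1 atm) above the reactant at its lowest located minimum at ωB97M-V/def2-TZVP//B3LYP-D3(BJ)/def2-SVP in the gas phase that comes to 56.9 kcal/mol.

A sceptic asks next how much hangs on the treatment of the low modes. The answer is a barrier in free energy (low modes after Grimme, 1 atm) above the reactant at its lowest located minimum at ωB97M-V/def2-TZVP//B3LYP-D3(BJ)/def2-SVP in the gas phase that comes to 57.4 kcal/mol.

The standard state is the remaining choice, and for it there are a barrier in free energy (harmonic, 1 M) above the reactant at its lowest located minimum at ωB97M-V/def2-TZVP//B3LYP-D3(BJ)/def2-SVP in the gas phase that comes to 56.9 kcal/mol and a barrier in free energy (low modes after Grimme, 1 M) above the reactant at its lowest located minimum at ωB97M-V/def2-TZVP//B3LYP-D3(BJ)/def2-SVP in the gas phase that comes to 57.4 kcal/mol.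

Where does the step lead? The calculation returns a reaction energy in electronic energy between the minima at the two ends of the path at B3LYP-D3(BJ)/def2-SVP in the gas phase that comes to 42.7 kcal/mol. It also has a reaction energy in electronic energy between the minima at the two ends of the path at ωB97M-V/def2-TZVP//B3LYP-D3(BJ)/def2-SVP in the gas phase that comes to 49.0 kcal/mol. Its third value is a reaction energy in electronic energy between the separate, relaxed molecules of the two sides at ωB97M-V/def2-TZVP//B3LYP-D3(BJ)/def2-SVP in the gas phase that comes to 53.4 kcal/mol.

The blind forecast of 18.0 kcal/mol for the reaction energy in electronic energy between the separate, relaxed molecules of the two sides at ωB97M-V/def2-TZVP//B3LYP-D3(BJ)/def2-SVP in the gas phase was 35.4 kcal/mol too low.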